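Both paths start from the same two molecules: the alkyne `C[C:1]#[CH:6]` and a second molecule, `Fc1ccccc1[S:8][OH:3]`. In the alkyne, a triple bond joins C1 and C6; C1 carries the methyl group and C6 carries the terminal hydrogen. In the second molecule, S8 is bonded to the ring that bears fluorine and to O3, and O3 carries H3. Both paths follow one plan: H3 leaves O3 and ends on one alkyne carbon, S8 ends on the other, and O3 stays on S8. Each path is one reaction step in which two bonds form and one breaks, and O3-H3 is the bond that breaks in both. The carbon-carbon bond of the alkyne is drawn triple on the left of each reaction and double on the right, and the O3-S8 bond goes from single to double.

What tells the two paths apart? It is the question of which alkyne carbon takes which atom. The carbon with the methyl group is the more substituted of the two. One path joins sulfur to that carbon: `C[C:1]#[CH:6].Fc1ccccc1[S:8][OH:3]>>C[C:1](=[CH2:6])[S@:8](c1ccccc1F)=[O:3]`. Here C1-S8 forms, C6-H3 forms and O3-H3 breaks, and the product is `C=C(C)[S@@](=O)c1ccccc1F`. The terminal carbon is the less substituted of the two. The other path joins sulfur to it: `C[C:1]#[CH:6].Fc1ccccc1[S:8][OH:3]>>C/[CH:1]=[CH:6]/[S@@:8](c1ccccc1F)=[O:3]`. Here C6-S8 forms, C1-H3 forms and O3-H3 breaks, and the product is `C/C=C/[S@](=O)c1ccccc1F`.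

That fork leaves three questions open. What do the changing bonds look like at each transition state? How high is each barrier? And what sets the two transition states apart?

Take the path that joins sulfur to C1, where C6 takes H3 and C1 takes S8. Three atom pairs matter at its saddle point: C6 and H3, C1 and S8, O3 and H3. The optimised structure has 1.39 Å for C6-H3 and 2.45 Å for C1-S8 and 1.21 Å for O3-H3 at the transition state of the sulfur at more substituted carbon path. The next question needs a scale, and the bond orders are of Wiberg's kind, in the IAO basis, at B3LYP-D3(BJ)/def2-SVP. How far has each new bond come on that scale? C6-H3 stands at 42% of its change in bond order at the transition state of the sulfur at more substituted carbon path, and C1-S8 stands at 38% of its change in bond order.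

The same two questions go to the path that joins sulfur to C6. The roles of the alkyne carbons are swapped here: C1 takes H3 and C6 takes S8, and O3 gives up H3 on this path too. Its saddle point has 1.42 Å for C1-H3 and 2.37 Å for C6-S8 and 1.19 Å for O3-H3 at the transition state of the sulfur at less substituted carbon path. On the same scale, C1-H3 stands at 40% of its change in bond order, and C6-S8 stands at 43% of its change in bond order.

How high are the two barriers? Energies enter at this point, and here the level is ωB97M-V/def2-TZVP//B3LYP-D3(BJ)/def2-SVP in the gas phase, energies are told in electronic energy and a barrier is measured from the separated molecules, save where something else is named. Set side by side in the calculation, from the sulfur at less substituted carbon path to the sulfur at more substituted carbon path the barrier in electronic energy above the separated molecules at ωB97M-V/def2-TZVP//B3LYP-D3(BJ)/def2-SVP in the gas phase goes down by 3.7 kcal/mol, from 16.8 kcal/mol to 13.1 kcal/mol. What is the verdict between the two? The sulfur at more substituted carbon path is favoured over the sulfur at less substituted carbon path, of the paths computed.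

How do the two products compare? In the calculation, the reaction energy in electronic energy between the separate, relaxed molecules of the two sides at ωB97M-V/def2-TZVP//B3LYP-D3(BJ)/def2-SVP in the gas phase on the sulfur at less substituted carbon path, -28.4 kcal/mol, and that on the sulfur at more substituted carbon path, -29.0 kcal/mol, are about the same.

What, then, sets the transition states apart? Begin with the one bond that both paths break. The two paths are about the same in the O3-H3 distance and the share of its change in bond order that O3-H3 has made, all at the transition state. Where on the path does each saddle point stand? The transition state is central in both paths. The next question is the balance among the changing bonds within each path. For the path with sulfur on C1, the calculation compares the bonds pair by pair: at the transition state of the sulfur at more substituted carbon path, C6-H3 and C1-S8 are about equally far along, and at the transition state of the sulfur at more substituted carbon path, O3-H3 and C6-H3 are about equally far along. For the path with sulfur on C6, one such pair is on hand: at the transition state of the sulfur at less substituted carbon path, O3-H3 and C1-H3 are about equally far along.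

Last comes a second pair of barriers: the barrier in electronic energy above the separated molecules at B3LYP-D3(BJ)/def2-SVP in the gas phase on the sulfur at more substituted carbon path, 6.6 kcal/mol, is lower than that on the sulfur at less substituted carbon path, 11.2 kcal/mol.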